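Before any number, what do the structures themselves show? The trifluoromethyl member is drawn as `C[C:5]#[N+:2][CH2-:7].C[C:3](C)=[CH:4]C(F)(F)F>>C[C:5]1=[N:2][CH2:7][C@H:4](C(F)(F)F)[C:3]1(C)C`, and the difluoromethyl member has `C[C:3](C)=[CH:4]C(F)F` as its alkene. C3 carries two methyl groups. C4 carries one hydrogen and the fluorinated group. C7 is a methylene end, C5 carries a methyl group, and N2 stands between them. Two bonds form: C5-C3 and C7-C4. The product holds a five-membered ring.

What differs? One atom of the group on C4: a fluorine in the trifluoromethyl member, a hydrogen in the difluoromethyl member. That group stands next to a carbon that receives a new bond, and it is attached to no other reacting atom.

The forecaster reasoned that the trifluoromethyl group would pull electron density through the sigma framework more strongly than the difluoromethyl group. It reasoned that this would lower the empty orbital of the alkene and make C4 more electrophilic toward C7, which it took for the nucleophilic end, though this polarity is probably mistaken: the usual picture makes C5 the nucleophilic end and C3 the more electrophilic alkene carbon. The forecaster judged that the extra fluorine would add only a minor opposing effect. The forecaster expected the trifluoromethyl member to have the lower barrier. It also guessed a size for the gap.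

Unless something else is named, an energy here is an electronic energy at ωB97M-V/def2-TZVP on geometries from B3LYP-D3(BJ)/def2-SVP in the gas phase and a barrier is counted from the separated molecules. The blind forecast that the trifluoromethyl member would have the lower barrier holds: the barrier in electronic energy above the separated molecules at ωB97M-V/def2-TZVP//B3LYP-D3(BJ)/def2-SVP in the gas phase for the trifluoromethyl member, 4.0 kcal/mol, is lower than that for the difluoromethyl member, 5.8 kcal/mol. As for the size of the separation, the blind forecast of 1.5 kcal/mol for the gap by which the trifluoromethyl member would lie below the other, both barriers taken in electronic energy above the separated molecules at ωB97M-V/def2-TZVP//B3LYP-D3(BJ)/def2-SVP in the gas phase, came out 0.3 kcal/mol too small, which counts as a hit. Read from one member to the other, the barrier in electronic energy above the separated molecules at ωB97M-V/def2-TZVP//B3LYP-D3(BJ)/def2-SVP in the gas phase of the difluoromethyl member lies 1.8 kcal/mol above that of the trifluoromethyl member.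

What has to be known next is how each bond stands at the transition state. The group stands next to C4. How long is C7-C4? C7-C4 at the transition state of the difluoromethyl member, 2.55 Å, is shorter than that bond at the transition state of the trifluoromethyl member, 2.61 Å. And C5-C3, at the carbon with two methyl groups? C5-C3 at the transition state of the trifluoromethyl member, 2.36 Å, is shorter than that bond at the transition state of the difluoromethyl member, 2.40 Å.

How do the two lengths stand within each member? C7-C4 at the transition state of the trifluoromethyl member, 2.61 Å, is longer than C5-C3, 2.36 Å. C7-C4 at the transition state of the difluoromethyl member, 2.55 Å, is longer than C5-C3, 2.40 Å.

Length is one measure and bond order another: the bond orders are of Wiberg's kind, in the IAO basis, at B3LYP-D3(BJ)/def2-SVP. The mean share of their change in bond order that the two forming bonds have made at the transition state of the trifluoromethyl member, 22%, and that at the transition state of the difluoromethyl member, 22%, are about the same. The transition state is early in both members. At the transition state of the difluoromethyl member, C5-C3 and C7-C4 are about equally far along.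

How evenly do the two bonds change? The synchronicity at the transition state of the trifluoromethyl member, 0.88, is smaller than that at the transition state of the difluoromethyl member, 0.94.

Where does the step end? The reaction energy in electronic energy between the separate, relaxed molecules of the two sides at ωB97M-V/def2-TZVP//B3LYP-D3(BJ)/def2-SVP in the gas phase for the trifluoromethyl member, -78.4 kcal/mol, is lower than that for the difluoromethyl member, -77.0 kcal/mol.

And with the method used for the geometries? The barrier in electronic energy above the separated molecules at B3LYP-D3(BJ)/def2-SVP in the gas phase for the difluoromethyl member, 2.4 kcal/mol, is higher than that for the trifluoromethyl member, 0.4 kcal/mol.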